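An acetyl group on one carbon end of the ylide and a selenium on one carbon of the alkene: those are the groups to keep in view in `C/[N+:2]([CH2-:6])=[CH:1]/[C:9](C)=O.C[Se][CH:4]=[CH2:5]>>C[Se][C@H:4]1[C@@H:1]([C:9](C)=O)[N:2](C)[CH2:6][CH2:5]1`. As drawn, from left to right, this step is a 1,3-dipolar cycloaddition of an azomethine ylide to an alkene.

Start with the ylide. Its three-atom core is C6, N2 and C1. C6 is a methylene end with a formal minus charge. N2 carries the formal plus charge and a methyl group, and it is double-bonded to C1. C1 has one hydrogen and the acetyl group, attached through the carbonyl carbon C9, which carries a methyl group and the carbonyl oxygen.

The alkene is a two-carbon unit. C4 has one hydrogen and a methylselanyl group, with selenium directly on carbon. C5 is a terminal methylene with two hydrogens and no substituent.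

Two bonds form. C1-C4 joins the acetyl-bearing carbon of the ylide to the selenium-bearing carbon of the alkene, and C6-C5 joins the two methylene carbons. C4-C5 and C1-N2 each drop to a single bond. The new ring is five-membered and contains N2, with the acetyl group on C1 and the methylselanyl group on the neighbouring C4, both stereocentres as drawn. The formal charges are gone, and N2 is a neutral amine nitrogen that still carries its methyl group. The transition state has the exo shape, with the acetyl carbonyl group s-cis to the reacting C1-N2 double bond.

Geometries from B3LYP-D3(BJ)/def2-SVP; on them electronic energies in the gas phase, barriers from the complex of the two partners. A complex of the two molecules lies 9.2 kcal/mol below them at B3LYP-D3(BJ)/def2-SVP, and the saddle point 1.2 kcal/mol below them: counted from the separated molecules the barrier would be negative, so the barriers here count from the complex. Keep basis-set superposition in mind: with a double-zeta basis, partners that sit close use each other's basis functions, so the complex and the saddle point both come out a few kcal/mol too low relative to the separated molecules. This step's barrier is 8.0 kcal/mol at B3LYP-D3(BJ)/def2-SVP and 11.7 kcal/mol at ωB97M-V/def2-TZVP: it moves by +3.7 kcal/mol. The class's own record, 308 steps computed alike: a median move of +1.5 kcal/mol, eight of ten from +0.4 kcal/mol to +2.5 kcal/mol: this step lies over the upper end of that span. In eight of ten or more of these steps the class's median, added to the barrier at B3LYP-D3(BJ)/def2-SVP, gave the barrier at ωB97M-V/def2-TZVP to within 1.1 kcal/mol: on a next step of the class computed alike allow for that much. This step's own sum, 9.5 kcal/mol, misses its barrier at ωB97M-V/def2-TZVP by 2.2 kcal/mol: more than the allowance; with nothing added the two barriers lie 3.7 kcal/mol apart; this step is itself among the 308 steps counted.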